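Student: In this step, `Cc1cc(O)c([C@@H](c2cn([C@H]3C[C@H](O)[C@@H](CO)O3)c(=O)[nH]c2=O)c2c(OC[CH:2]=[CH2:6])[c:7]c(C)oc2=O)c(=O)o1>>Cc1cc(O)c([C@@H](c2cn([C@H]3C[C@H](O)[C@@H](CO)O3)c(=O)[nH]c2=O)c2c3[c:7](c(C)oc2=O)[C@H:2]([CH2:6])CO3)c(=O)o1`, what has to change, and how much energy does that take?

Tutor: Take the bonds in turn. One bond has to form, C2-C7, and no bond is drawn as breaking. C6-C2 is the double bond of the allyl group in the reactant, and in the product it becomes single. Now the neighbours. C7 is the ring carbon that bears the radical in the reactant; it stands between the ring carbon that holds the methyl group and the ring carbon that holds the oxygen of the allyl group. C2 is the inner carbon of the allyl group, bonded to the methylene next to that oxygen, and C6 is its outer methylene. In the product C6 is a methylene end that bears the radical. The drawing shows a five-membered ring closure by an aryl radical onto an allyl group.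

Two questions are open here. How close are C2 and C7 at the saddle, and how much has C6-C2 stretched there? The optimised transition state has C2-C7 measuring 2.38 Å in the transition structure, against a C2-C7 distance of 1.51 Å at the product end. For the other bond, the three structures show C6-C2 of length 1.32 Å at the path's reactant end, a C6-C2 distance of 1.34 Å at the transition state and a C6-C2 distance of 1.48 Å at the end of the path.

How large is the barrier, and where does the step finish? Geometries and energies were obtained with the neural network potential OrbMol v2. Now the energies: the scale is gas-phase electronic energy, from the starting minimum. This step has a barrier of 1.5 kcal/mol. It closes with a -37.6 kcal/mol reaction energy from start to end of the path. The path began from one starting conformer. The potential mimics ωB97M-V in def2-TZVPD.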